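`C[C:5]#[N+:1][CH2-:3].C[C:8]#[C:4]c1cc(F)cc(F)c1`

On one partner a methyl group sits on C5 and two hydrogens on C3; on the other a methyl group sits on C8, while C4 carries a phenyl ring with two fluorine atoms, each meta to the ring carbon joined to C4, all as drawn in `C[C:5]#[N+:1][CH2-:3].C[C:8]#[C:4]c1cc(F)cc(F)c1>>C[C:5]1=[N:1][CH2:3][C:8](C)=[C:4]1c1cc(F)cc(F)c1`. The step drawn here, read from left to right, is a 1,3-dipolar cycloaddition of a nitrile ylide to an alkyne.

The ylide, `[CH2-:3][N+:1]#[C:5]C`, has a reacting chain of three heavy atoms. C5 is triply bonded to N1, N1 carries the formal positive charge and a single bond to C3, and C3 is a methylene end with the formal negative charge. The alkyne, `C[C:8]#[C:4]c1cc(F)cc(F)c1`, has its triple bond between C4 and C8, and its two ends carry different groups. Two bonds form: C5-C4 joins the methyl-bearing carbon of the ylide to the aryl-bearing carbon of the alkyne, and C3-C8 joins the methylene end to the methyl-bearing carbon of the alkyne. The product, `C[C:5]1=[N:1][CH2:3][C:8](C)=[C:4]1c1cc(F)cc(F)c1`, is a neutral five-membered ring with no formal charge on N1 or C3. In it, C5 has a double bond to N1, C3 is a ring methylene between N1 and C8, and C4-C8 drops to a double bond, with the aryl group on C4 and the methyl group on C8.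

Electronic energies in the gas phase, barriers from the complex of the two partners; both levels on geometries from B3LYP-D3(BJ)/def2-SVP. At B3LYP-D3(BJ)/def2-SVP this step's barrier is 11.5 kcal/mol, at B3LYP-D3(BJ)/def2-TZVP 11.9 kcal/mol: a move by +0.4 kcal/mol. The moves of 61 steps computed alike in its class have the median +0.4 kcal/mol; eight of ten moves range from -0.1 kcal/mol to +0.6 kcal/mol: this step lies inside that span. Little comes from the class's median move, +0.4 kcal/mol, so look to the allowance; for a next step of this class computed alike, add the class's median to its barrier at B3LYP-D3(BJ)/def2-SVP and allow 0.5 kcal/mol either way for the barrier at B3LYP-D3(BJ)/def2-TZVP: in the class itself that held for eight of ten or more of the steps. If nothing is added, this step's barrier at B3LYP-D3(BJ)/def2-SVP is 0.4 kcal/mol off the one at B3LYP-D3(BJ)/def2-TZVP; the sum comes to 11.9 kcal/mol with the median, 0.0 kcal/mol away: within the allowance. This step is one of the 61 steps counted.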